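`c1(c(c2c(ncc[n:4]2)nc1F)NC(C)(C)C)-c1c(F)cc(F)cc1F.c1c(F)ccc(c1)[CH2:7][Br:9]`

Two bonds are your business today, N4-C7 and C7-Br9, and here they are in the reaction as drawn: `c1(c(c2c(ncc[n:4]2)nc1F)NC(C)(C)C)-c1c(F)cc(F)cc1F.c1c(F)ccc(c1)[CH2:7][Br:9]>>[CH2:7]([n+:4]1c2c(c(-c3c(cc(F)cc3F)F)c(nc2ncc1)F)NC(C)(C)C)c1ccc(cc1)F.[Br-:9]`. N4-C7 forms, C7-Br9 breaks. As drawn, the step is a substitution of halide by a pyridine-type nitrogen. What do you see in the structures? N4 is a ring nitrogen of the substrate, and C7 is the methylene carbon of the fluorobenzyl bromide, with Br9 bonded to it. Both reactants are neutral as drawn. In the products, N4 carries a formal positive charge and Br9 is a bromide anion. So what does this step cost? How high is its saddle point, and does one number answer that? Let us fix the terms: we take the setting: gas-phase electronic energy, with barriers counted from the separate molecules, if nothing else is said. Geometries and energies come from a neural network potential, OrbMol v2. What do you quote for this saddle point? You quote a barrier that comes to 36.7 kcal/mol above the separated molecules, in electronic energy. Now, what changes when you leave bare electronic energy for free energy? You need one definition for that: treating low modes after Grimme places each vibration's entropy between that of a harmonic oscillator and that of a free rotor, the softer the vibration the closer to the rotor, while zero-point energy and enthalpy stay harmonic. With that in hand: free energy (low modes treated after Grimme, 298 K, 1 atm) in place of electronic energy lifts the barrier measured from the separate molecules by 15.2 kcal/mol. The step now carries a barrier that comes to 51.9 kcal/mol above the isolated molecules, in free energy. What about the zero of the count? Two partners offer you two zeros: the molecules apart, and the pair that they form on meeting. Counting from the two partners' complex instead of the separated molecules adds 9.8 kcal/mol to the electronic barrier. The same saddle point then shows a barrier that comes to 46.5 kcal/mol above the partners' complex, in electronic energy. And the free-energy figure on that count? The computation shows a barrier that comes to 47.0 kcal/mol above the partners' complex, in free energy. The path began from a single initial conformer. The potential mimics ωB97M-V/def2-TZVPD.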